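In `COC(=O)[C:4]1=[CH:6][C@@H:1]2C[C@@H]([N+](=O)[O-])[C@H:2]1[O:9][C:7]2=O>>COC(=O)[C:4]1=[CH:2][C@H]([N+](=O)[O-])C[CH:1]=[CH:6]1.O=[C:7]=[O:9]`, no bond has to form between atoms that start apart, and two bonds have to break: C1-C7 and C2-O9. The reactant is a lactone built on a carbon ring of six atoms, with a methyl ester group and a nitro group as substituents. C4 bears the methyl ester group and is double-bonded to C6, and C6 is joined to C1. C2 is joined to C4, and the nitro group sits on the ring carbon beside C2, with a methylene carbon between that carbon and C1. A second link joins C1 and C2 through the lactone: C1 is bonded to the carbonyl carbon C7, C7 to O9, and O9 to C2. In the same step, C1-C6 rises to a double bond, C4-C2 rises to a double bond and C6-C4 drops to a single bond, which leaves C1 and C2 each with one hydrogen and a double bond inside a conjugated diene of the carbon ring. O9-C7 rises to a double bond, and C7 leaves with its two oxygens as carbon dioxide. As drawn, this reaction is a retro-Diels-Alder loss of carbon dioxide from the bicyclic adduct of a 2-pyrone and an alkene; a card (a summary in numbers, counted over reactions of one class) of that class is counted over 57 such reactions that we have computed ourselves; all of them start from the adduct of 2-pyrone, methyl 2-pyrone-3-carboxylate or methyl 2-pyrone-5-carboxylate, and a monosubstituted alkene. Energies are electronic energies at ωB97M-V/def2-TZVP//B3LYP-D3(BJ)/def2-SVP in the gas phase; a barrier counts from the minimum at the reactant end of the path. From 35.9 kcal/mol to 39.8 kcal/mol run the middle eight tenths of the card's barriers; the median of all is 38.5 kcal/mol. On its own members, one left out at a time, the card's estimate errs by 1.1 kcal/mol on the mean and stays within two kcal/mol for 81% of them. The estimate for this reaction is 38.4 kcal/mol: the median of the members beside it. Computed, this reaction's barrier comes to 38.8 kcal/mol. The range of eight in ten of the card's barriers has this one inside it. At 0.4 kcal/mol too low, the estimate's miss is smaller than the card's mean error of 1.1 kcal/mol. At the saddle point, C1-C7 spans 1.79 Å to 1.84 Å over the card's middle eight tenths, is estimated at 1.83 Å and calculated at 1.83 Å; C2-O9 spans 2.12 Å to 2.19 Å over the card's middle eight tenths, is estimated at 2.14 Å and calculated at 2.11 Å.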